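A methyl group sits on one ring nitrogen, a para-nitrophenyl group sits on the ring carbon next to the other nitrogen, and a carbonyl oxygen sits on the ring carbon next to the methylated nitrogen: you can read all of that from the reaction as drawn, `C[n:3]1[n:7][c:1](-c2ccc([N+](=O)[O-])cc2)[o:8][c:6]1=O>>C[N-:3][N+:7]#[C:1]c1ccc([N+](=O)[O-])cc1.O=[C:6]=[O:8]`. As drawn, from left to right, this step is a loss of carbon dioxide from a 1,3,4-oxadiazol-2(3H)-one to a nitrile imine.

What do you have in the reactant? You have one ring of five atoms, running N3, N7, C1, O8, C6 and back to N3. N3 carries the methyl group and is bonded to N7 and C6. C1 carries the aryl ring, with its nitro group para to the link, and is bonded to N7 and O8. C6 carries the carbonyl oxygen and is bonded to O8 and N3. O8 is the only ring oxygen, and it stands between C1 and C6.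

Which bonds have to go? Two ring bonds do: C1-O8 breaks and N3-C6 breaks. Take those two away and you can see two fragments. One holds C6 with its two oxygens. The other is an open chain of N3, N7 and C1, with the methyl group at one end and the aryl ring at the other.

What does the small fragment become? C6-O8 rises to a double bond, and C6 now bears two double bonds to oxygen: this is carbon dioxide, `O=C=O`. And the open chain? It is `C[N-:3][N+:7]#[C:1]c1ccc([N+](=O)[O-])cc1`, where C1-N7 is drawn as a triple bond, N7 bears a positive formal charge, and N3 bears a negative formal charge beside its methyl group.

Gas phase, electronic energies, barriers from the reactant at its lowest located minimum; the geometries come from B3LYP-D3(BJ)/def2-SVP. From B3LYP-D3(BJ)/def2-SVP to ωB97M-V/def2-TZVP this step's barrier goes from 55.8 kcal/mol to 62.7 kcal/mol: by +6.9 kcal/mol. Eight of ten of the 54 steps of its class computed alike show a move between +5.1 kcal/mol and +6.7 kcal/mol, with a median of +5.6 kcal/mol: this step lies over the upper end of that span. In eight of ten or more of these steps the class's median, added to the barrier at B3LYP-D3(BJ)/def2-SVP, gave the barrier at ωB97M-V/def2-TZVP to within 1.1 kcal/mol: on a next step of the class computed alike allow for that much. This step's own sum, 61.4 kcal/mol, misses its barrier at ωB97M-V/def2-TZVP by 1.3 kcal/mol: more than the allowance; with nothing added the two barriers lie 6.9 kcal/mol apart; this step is one of the 54 steps counted.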